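Read as drawn, the two starting molecules are `FC(F)(F)[C:4]([CH:2]=[CH2:6])=[O:7]` and `C1C[CH:9]=[CH:1]1`. In the enone, the carbonyl carbon C4 carries the trifluoromethyl group, the oxygen O7 and the vinyl unit made of C2 and the methylene end C6. In cyclobutene, a ring of four carbons, the doubly bonded atoms C1 and C9 each carry one hydrogen and are tied to each other through two methylene groups. The whole change reads `FC(F)(F)[C:4]([CH:2]=[CH2:6])=[O:7].C1C[CH:9]=[CH:1]1>>FC(F)(F)[C:4]1=[CH:2][CH2:6][C@@H:1]2CC[C@@H:9]2[O:7]1`. Two bonds form: C6-C1 is a new bond between carbons, and O7-C9 is a new bond between oxygen and carbon. Along the enone, C6-C2 drops to a single bond, C2-C4 rises to a double bond, and C4-O7 drops to a single bond; in the four-membered ring, C1-C9 drops to a single bond. The product `FC(F)(F)C1=CC[C@@H]2CC[C@@H]2O1` keeps the four-membered ring and joins it to a new ring that contains the oxygen.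

The fork lies in the approach alone. Both paths make and change the same bonds, both pass through a transition state in which the reacting atoms form a ring of six atoms, and both end in the same drawn product. One path goes by the name exo, its rival by the name endo.

From the structures alone, the forecaster reasoned that the two paths would share one electronic description and would differ only in where the saturated bridge of cyclobutene is placed. The forecaster argued that cyclobutene has no conjugated substituent to offer the enone, so any preference would have to rest on weak contacts. It reasoned that in the endo arrangement the two methylene groups would lie against the enone framework and would gain some weak attraction there. The forecaster thought that the trifluoromethyl group would stay out of the way of the ring in that arrangement. In the exo arrangement these contacts should be lost, with nothing of like worth expected in their place. The forecaster expected that the endo path would have the lower barrier, and it judged that the two saddle points should lie close to each other.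

For what follows, energies are given in electronic energy at ωB97M-V/def2-TZVP//B3LYP-D3(BJ)/def2-SVP in the gas phase, unless something else is named, and a barrier is counted from the separated molecules. On the ordering of the two barriers, the blind forecast that the endo path would have the lower barrier holds: the barrier in electronic energy above the separated molecules at ωB97M-V/def2-TZVP//B3LYP-D3(BJ)/def2-SVP in the gas phase on the endo path, 15.3 kcal/mol, is lower than that on the exo path, 16.5 kcal/mol. The blind forecast of 1.2 kcal/mol for the gap by which the endo path would lie below the other, both barriers taken in electronic energy above the separated molecules at ωB97M-V/def2-TZVP//B3LYP-D3(BJ)/def2-SVP in the gas phase, came out exactly right, which counts as a hit. Stated from the common zero, the barrier in electronic energy above the separated molecules at ωB97M-V/def2-TZVP//B3LYP-D3(BJ)/def2-SVP in the gas phase of the endo path lies 1.2 kcal/mol below that of the exo path. Between these two approaches, the endo path is favoured over the exo path, of the paths computed.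

What, then, sets the two saddle points apart? A word on terms comes next: by bond order is meant the Wiberg bond order in the IAO basis, by charge the IAO charge, at B3LYP-D3(BJ)/def2-SVP. As to their place along the way, the transition state is early in both paths. For the two new bonds, at the exo transition state, O7-C9 is less advanced than C6-C1, and at the endo transition state, O7-C9 is less advanced than C6-C1. Across bond progress and charges, the two paths are about the same in the share of its change in bond order that C6-C1 has made, the share of its change in bond order that O7-C9 has made, the charge on C6, the charge on O7, the charge on C1 and the charge on C9, all at the transition state. At the product end, the reaction energy in electronic energy between the separate, relaxed molecules of the two sides at ωB97M-V/def2-TZVP//B3LYP-D3(BJ)/def2-SVP in the gas phase on the exo path, -39.5 kcal/mol, and that on the endo path, -39.5 kcal/mol, are about the same. With the level of the geometries themselves, the barrier in electronic energy above the separated molecules at B3LYP-D3(BJ)/def2-SVP in the gas phase on the exo path, 9.9 kcal/mol, is higher than that on the endo path, 8.5 kcal/mol.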